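In `C[C:5](C)=[S+:9][O-:1].C[C:4]#[C:8]c1ccccn1>>C[C:5]1(C)[S:9][O:1][C:4](C)=[C:8]1c1ccccn1` the bonds to make are C5-C8 and O1-C4, and the bonds to cut back are C5-S9, double as drawn, and C4-C8, triple as drawn. No bond breaks outright.

Start with what goes in. The partner `C[C:5](C)=[S+:9][O-:1]` is a three-atom chain of C5, S9 and O1. C5 carries two methyl groups and a double bond to S9, S9 carries a formal plus charge, and O1 carries a formal minus charge. The alkyne `C[C:4]#[C:8]c1ccccn1` has its triple bond between C4 and C8. C4 carries a methyl group. C8 carries a six-membered ring of five carbons and one nitrogen, joined through the ring carbon next to nitrogen.

Now join them up. Each end of the chain needs one alkyne carbon. C5 takes C8, the carbon with the nitrogen ring, and O1 takes C4, the carbon with the methyl group. S9 stays between C5 and O1 and picks up no new partner.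

The product is a five-membered ring, read round as C5, S9, O1, C4 and C8, with one sulfur, one oxygen and three carbons. C5 keeps both methyl groups and is now a saturated ring carbon. C4 and C8 remain joined by a double bond inside the ring, each with its original substituent. The formal charges on S9 and O1 are gone as drawn, and S9 is a neutral sulfur with single bonds to C5 and O1.

C5-C8 and O1-C4 form in the same step. At the transition state the reacting atoms form a ring of five atoms. How high is the pass from the two partners to that ring?

No structure was relaxed in a solvent: each number there rests on single points at the gas-phase geometries and is set against the gas phase; energies are electronic, at B3LYP-D3(BJ)/def2-SVP, the barrier counted from the complex of the two partners; 0.5 kcal/mol or less counts as about the same. The calculation finds a barrier of 22.1 kcal/mol in the gas phase for this ring closure. In the conductor-like model acetonitrile raises the barrier by 2.1 kcal/mol and toluene raises it by 1.0 kcal/mol. In SMD acetonitrile raises the barrier by 1.8 kcal/mol and toluene raises it by 0.7 kcal/mol. For each solvent the two continuum models, the conductor-like one and SMD, give barriers within 0.5 kcal/mol of each other. By charge is meant the IAO charge. The labelled atoms are C5 with its two methyl groups, S9 and O1 of the same partner, and the alkyne carbons C4 and C8; at them C5-C8 and O1-C4 form, C5-S9 drops to a single bond and C4-C8 drops to a double bond. The labelled atoms bear 0.31 e less charge, whatever its sign, at the transition state than at the reactant end of the path. Take 100 steps computed alike whose labelled atoms bear over 0.10 e less charge, signs aside, at the transition state: acetonitrile in the conductor-like model lowers the barrier in 31 of them, leaves it about the same in 36 and raises it in 33; this step is among the 33 with the higher barrier; in SMD acetonitrile raises this step's barrier. The def2-SVP basis is too small for the bonds of oxidised sulfur. On the same geometries the more reliable ωB97M-V/def2-TZVP gives this step a gas-phase barrier of 29.1 kcal/mol.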